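For the bonds to be made and broken, we put the step on the board: `Clc1ccccc1/[CH:6]=[CH:11]/[CH:9]=[CH:10]\[CH:4]=[CH:5]/[CH:1]=[CH2:7]>>Clc1ccccc1[C@@H:6]1[CH2:7]\[CH:1]=[CH:5]/[CH:4]=[CH:10]\[CH:9]=[CH:11]/1`. We see that C7-C6 is the one bond that forms, joining the methylene end C7 to C6, and that no bond breaks outright. Along the chain, C7-C1, C5-C4, C10-C9 and C11-C6 each drop to a single bond, while C1-C5, C4-C10 and C9-C11 each rise to a double bond. We also note what sits on the two ends: C6 carries the benzene ring, with its chlorine on the carbon next to the point of attachment, and C7 carries only hydrogens. The ring drawn in the product has eight atoms.

So we have a few things to ask. How far apart are the two ends at the saddle point? How far has the new bond come, and do the chain bonds keep pace with it? Does charge pass from one end to the other as they meet? How high is the climb, and where does the step end?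

As drawn, from left to right, this step is an 8 pi electrocyclic ring closure of an octatetraene. The overall barrier would be counted from the lowest conformer of the tetraene; the reactant end of the computed path is a coiled form of the chain that lies above that conformer, so a height counted from that end is smaller and is not the overall barrier of the reaction.

Let us go to the saddle point. The optimised structure has C7-C6 at 2.27 Å at the transition state, against C7-C6 at 1.55 Å at the product end of the path. By bond order is meant the Wiberg bond order in the IAO basis, by charge the IAO charge, at B3LYP-D3(BJ)/def2-SVP. We find the new bond with a C7-C6 bond order of 0.32 at the transition state, and C7-C6 has made 29% of its change in bond order. At the methylene end of the chain we meet a C7-C1 bond order of 1.50 and a C1-C5 bond order of 1.38. At the aryl end sit a C11-C6 bond order of 1.41 and a C9-C11 bond order of 1.41. This is an early transition state.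

Now we turn to the charges on the two ends. For the methylene carbon the calculation has a charge of -0.26 e on C7 at the reactant end of the path and a charge of -0.24 e on C7 at the transition state. For the aryl-bearing carbon we read a charge of -0.11 e on C6 at the reactant end of the path and a charge of -0.11 e on C6 at the transition state.

That leaves the energies. Energies are given in electronic energy at ωB97M-V/def2-TZVP//B3LYP-D3(BJ)/def2-SVP in the gas phase and a barrier is counted from the minimum at the reactant end of the path, unless something else is named. The climb comes out as a 5.2 kcal/mol barrier in electronic energy above the minimum at the reactant end of the path at ωB97M-V/def2-TZVP//B3LYP-D3(BJ)/def2-SVP in the gas phase. The step ends, with the ring closed, at a reaction energy that comes to -22.2 kcal/mol in electronic energy between the minima at the two ends of the path at ωB97M-V/def2-TZVP//B3LYP-D3(BJ)/def2-SVP in the gas phase.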